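The question is which bonds change in this step, and what its computed barrier tells about a further step of its class. In `C[c:8]1[n:7][n:3](-c2ccoc2)[c:5](=O)[o:4]1>>C[C:8]#[N+:7][N-:3]c1ccoc1.O=[C:5]=[O:4]`, a methyl group sits on C8, a furan ring sits on N3, bonded through its beta carbon, and C5 carries a carbonyl oxygen outside the ring. The step drawn here, read from left to right, is a loss of carbon dioxide from a 1,3,4-oxadiazol-2(3H)-one to a nitrile imine. The reactant holds a five-membered ring that runs from C8 through N7, N3, C5 and O4 back to C8. Two of its bonds break, C8-O4 and N3-C5, and one molecule gives two. Carbon dioxide, `O=[C:5]=[O:4]`, is made of C5, O4 and the carbonyl oxygen, and C5-O4 rises to a double bond. The other product, `C[C:8]#[N+:7][N-:3]c1ccoc1`, is an open chain of C8, N7 and N3, in which C8 is triple bonded to N7. N7 carries a formal positive charge and N3 a formal negative charge, and the chain is neutral overall, while the reactant carries no formal charge. Each barrier stands above the reactant at its lowest located minimum; the geometries are those optimised in the gas phase, and a solvent model enters by single-point energies on them; the level is B3LYP-D3(BJ)/def2-SVP throughout, and the kind of energy is electronic. For this step the calculation gives a barrier of 54.0 kcal/mol in the gas phase and of 51.3 kcal/mol in a conductor-like polarizable continuum model of toluene; that makes a shift of -2.7 kcal/mol. Among the steps counted for the class, 111 in all, the shifts centre on a median of -2.1 kcal/mol, with eight of ten inside -2.8 kcal/mol to -1.4 kcal/mol; this step belongs to those counted and lies within that span. When a further step of the class is taken up, the class's rule gives that step's barrier in the conductor-like model of toluene as the one in the gas phase less 2.1 kcal/mol; the margin that goes with the estimate is 0.7 kcal/mol, the span's greatest distance from the median; the margin is on the shift alone, not on how true the continuum model is. Taking this step as the case, 54.0 kcal/mol less 2.1 kcal/mol is 51.9 kcal/mol, while the conductor-like model of toluene gives 51.3 kcal/mol, so that 0.6 kcal/mol lies between the two, inside the margin; with nothing taken off the gap would be 2.7 kcal/mol.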